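`Fc1ccccc1[C:2]#[N+:6][S-:8].OC[C:1]#[CH:4]`

We have two bonds to make on this board, C2-C1 and S8-C4, and the reaction as drawn is `Fc1ccccc1[C:2]#[N+:6][S-:8].OC[C:1]#[CH:4]>>OC[c:1]1[c:2](-c2ccccc2F)[n:6][s:8][cH:4]1`. Let us read the left side slowly. In `Fc1ccccc1[C:2]#[N+:6][S-:8]` the fluorophenyl group is attached to C2, C2 is triple-bonded to N6, and N6 is joined to S8; the formal plus charge stands on N6 and the formal minus charge on S8. In `[CH:4]#[C:1]CO` the triple bond runs between C1 and C4; C1 carries the hydroxymethyl group and C4 carries the terminal hydrogen. C2 and S8 are the two ends of the three-atom unit, so each of them needs a new partner: C2 goes to C1, and S8 goes to C4. C2-N6 and C1-C4 stay bonds across the arrow, and each is drawn triple on the left and stands in the ring on the right. The product `OC[c:1]1[cH:4][s:8][n:6][c:2]1-c1ccccc1F` carries a five-membered ring, with the hydroxymethyl group and the fluorophenyl group on neighbouring ring carbons. Going round that ring we meet C1, C2, N6, S8 and C4, and then come back to C1.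

As drawn, from left to right, this step is a 1,3-dipolar cycloaddition of a nitrile sulfide to an alkyne.

Two conventions go on the board now. Barriers are counted from the complex of the two partners; unless something else is named they are given in electronic energy, in the gas phase, at B3LYP-D3(BJ)/def2-SVP. By bond order is meant the Wiberg bond order in the IAO basis.

We walk along the path from the reactant end, with our eyes on C2-C1 and S8-C4. At 3% of the stretch of the path in which the bonds change the electronic energy at B3LYP-D3(BJ)/def2-SVP in the gas phase is 9.3 kcal/mol above the complex of the two partners, with C2-C1 at 2.65 Å (bond order 0.06), S8-C4 at 2.86 Å (0.09).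

Where does the transition state lie? The transition state comes at 25% of the stretch of the path in which the bonds change.

How high does it stand? The climb comes out as a 13.3 kcal/mol barrier in electronic energy above the complex of the two partners at B3LYP-D3(BJ)/def2-SVP in the gas phase. Beside it stands a 15.9 kcal/mol barrier in electronic energy above the complex of the two partners at ωB97M-V/def2-TZVP//B3LYP-D3(BJ)/def2-SVP in the gas phase.

How much of their change in bond order have the two forming bonds made at the transition state? The two forming bonds have made 20% of their change in bond order at the transition state, on average: by that measure (under 40% early, over 60% late) it is early; where it lies on the way, in per cent of the stretch, is another measure. The path runs in one stage.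

Now we read C2-C1 and S8-C4 again, at the other side of the stretch. At 99% of the stretch of the path in which the bonds change the electronic energy at B3LYP-D3(BJ)/def2-SVP in the gas phase is 58.7 kcal/mol below the complex of the two partners, with C2-C1 at 1.48 Å (bond order 1.16), S8-C4 at 1.85 Å (1.12).

The point at 99% of that stretch is not the path's end: its energy stands 14.8 kcal/mol above the minimum at the product end of the path. The calculation gives a reaction energy of -73.5 kcal/mol in electronic energy between the minima at the two ends of the path at B3LYP-D3(BJ)/def2-SVP in the gas phase. On the same geometries the more reliable ωB97M-V/def2-TZVP gives this step a reaction energy of -81.4 kcal/mol.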